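What did the forecaster have to go on? It had the two drawn structures, the list of bonds that change, the method and the medium, and not one number. The reactant is `C[C@@:2](O)(/[N:1]=[NH+:7]\[CH2-:6])[CH2:9]O` and the product is `C/[C:2](O)=[N:1]\[NH:7][CH2:6][CH2:9]O`. In the reactant C9, the carbon of the hydroxymethyl group, is bonded to C2, which also bears a methyl group, a hydroxyl group and N1. C6 carries a formal negative charge and N7 a formal positive one. In the product both formal charges are gone. C9-C2 breaks and C9-C6 forms. C2-N1 rises to a double bond, and N7-N1 drops to a single bond. The reacting atoms C2, N1, N7, C6 and C9 make a ring of five.

How did the forecaster reason from this to a barrier? The forecaster reasoned that the charge separation of the reactant would push the step and that its loss should release much energy. It reasoned that a ring of five atoms would be too small for a backside approach at C9, so that the migrating carbon should have to come in from nearly the front side at a cost in energy. The forecaster thought that a carbon migration of this kind would demand much stretching before the new bond pays back, and it expected a barrier of middling height on those grounds. For the look of the transition state the forecaster judged that it would be central. It expected the breaking bond to be well stretched there, and it expected the forming distance to be the longer of the two.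

What has to be known next is the geometry at the saddle point. The calculation gives lengths of 2.23 Å for C9-C2 and 2.39 Å for C9-C6 at the transition state. How far has each bond changed there? A convention comes with that question: charges are IAO charges and bond orders are Wiberg bond orders in the IAO basis, at B3LYP-D3(BJ)/def2-SVP on the data set's geometries. On the breaking bond the calculation gives a bond order of 0.41 for C9-C2 at the transition state, and on the forming bond a bond order of 0.37 for C9-C6. As shares of the change: C9-C2 has made 57% of its change in bond order, and C9-C6 has made 37% of its change in bond order. For the pair the calculation finds that the two forming and breaking bonds have made 47% of their change in bond order on average. What of the rest of the ring? The calculation gives a bond order of 1.35 for C6-N7, a bond order of 1.37 for C2-N1 and a bond order of 1.20 for N7-N1. Where does the charge sit on the three carbons? The calculation puts -0.24 e on C6, -0.16 e on C9 and 0.28 e on C2.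

Now the energies, and with them their convention: the level is B3LYP-D3/TZVP in the gas phase and the energies are given in electronic energy, unless something else is named; a barrier is counted from the reactant as the data set optimised it on its own. The energies are the RGD1 data set's own, at B3LYP-D3/TZVP; the set assigned the saddle point to this reaction with a trained classifier and reports no path followed from it at a DFT level; bond orders and charges are ours, at B3LYP-D3(BJ)/def2-SVP on the data set's geometries. The data set lists this step in the opposite direction: the side told here as the reactant is the one that it lists as the product, and the barrier told here is counted from the data set's own energies of the saddle point and of that side. How high is the climb? The calculation gives a barrier in electronic energy at B3LYP-D3/TZVP in the gas phase (above the reactant as the data set optimised it on its own) that comes to 47.1 kcal/mol. What does the step yield? The calculation gives a reaction energy of -19.2 kcal/mol in electronic energy at B3LYP-D3/TZVP in the gas phase (between the molecules of the two sides, each as the data set optimised it on its own). For the way back it gives a reverse barrier of 66.3 kcal/mol in electronic energy at B3LYP-D3/TZVP in the gas phase (above the product as the data set optimised it on its own).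

What became of each item? On the barrier: the blind forecast of 27.0 kcal/mol for the barrier in electronic energy at B3LYP-D3/TZVP in the gas phase (above the reactant as the data set optimised it on its own) was 20.1 kcal/mol too low. On the breaking bond: the blind forecast of 2.05 Å for C9-C2 at the transition state was 0.18 Å too short. On the forming bond: the forecast of 2.25 Å for C9-C6 was 0.14 Å too short, which counts as a hit. On the look of the transition state: the blind forecast that the transition state would be central holds: the saddle point is central.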